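How high is the barrier to turning about the central bond of this biaryl? The structure is `COc1cc(OC)[c:6]([F:4])[c:2]([c:1]1[F:9])-[c:10]1[cH:5]ccc(-c2nc3CCNCc3s2)[c:8]1[CH3:3]`. The moving part is the bond C2-C10, which links a benzene ring bearing methoxy groups, each beside a carbon that holds fluorine, to a second benzene ring. That second ring carries a thiazole on the carbon next to C8, attached through the thiazole carbon between sulfur and nitrogen, and the thiazole is fused to a further ring that holds a nitrogen. Every bond survives the motion, and the start and the end are drawn alike. What happens here is a turn about the bond that joins two aromatic rings, through the flat form. Of the four atoms beside the axis, C8 bears a methyl group, C5 bears a hydrogen, C1 bears a fluorine and C6 bears a fluorine. In the flat form C1 lines up with C5, and C6 with C8. Both energies and geometries rest on OrbMol v2, which is a neural network potential.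

A forecaster worked from the drawing alone. The methyl group was taken to push the rings strongly towards a right-angle arrangement, while the small fluorines were thought to resist only mildly, and some conjugation across C2-C10 was allowed to pull the rings back a little from that limit. In the flat form, F4 pressed against the methyl on C8 was judged the dominant clash, setting most of the barrier, whereas F9 meeting H5 looked tight but mild and perhaps even faintly attractive. Relief was foreseen in widened angles, substituents bent away, a stretched C2-C10 and a methyl turned to carry H3 away from the fluorine. The methoxy groups were thought to buttress the fluorines slightly, and the fused thiazole ring to do likewise for the methyl, though only weakly. A fluorine passing a methyl was ranked as costlier than a lone methyl passing a hydrogen but far cheaper than a pair of methyls passing each other, and the forecaster committed to a figure on that footing.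

That reasoning can now be set against the computed path. The potential aims to copy ωB97M-V in def2-TZVPD. The first test is the resting geometry. The angle between the two ring planes is about 65° at the start, 9° at the saddle and about 65° at the end. The guess for the twist at the start, 68°, lay about 3° too wide. Energy comes next. The measure is gas-phase electronic energy, from the starting form. The turn passes through a saddle point 25.5 kcal/mol above the start. One initial conformer stands behind the barrier. The guess for the barrier, 13.0 kcal/mol, was 12.5 kcal/mol too low. The end minus the start is 0.8 kcal/mol, too little to call one the lower.

The forecast's account of the contacts can be read from the same geometry. On the edge where C1 faces C5, the closest contact at the saddle point is F9···H5 at 1.90 Å. Where C6 passes C8, F4···H3 closes to 2.14 Å at the transition state. The framework also gives way at the ring junction. At the transition state the angle C6-C2-C10 comes to 127°; it is 122° at the start and 121° at the end. At the saddle point C2-C10 stands at 1.52 Å; it is 1.49 Å at the start and 1.49 Å at the end. The torsion C1-C2-C10-C8 measures 169° at the saddle. One ring is symmetric about the axis in the drawing, so a turn in the opposite sense brings equivalent atoms together; it was not computed.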